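`C[C:1](=[O:5])[N:8](c1ccc([N+](=O)[O-])cc1)[SiH3:9]>>C/[C:1]([O:5][SiH3:9])=[N:8]\c1ccc([N+](=O)[O-])cc1`

`C[C:1](=[O:5])[N:8](c1ccccc1)[SiH3:9]>>C/[C:1]([O:5][SiH3:9])=[N:8]\c1ccccc1`

The two reactions shown share their class: either one, taken from left to right as drawn, is a 1,3-shift of a silyl group from nitrogen to oxygen.

Single change between the two structures: the nitro member has a nitro group on its benzene ring at the position where the hydrogen member has a hydrogen atom. Now the left-hand side, for both members: an amide whose carbonyl carbon C1 is double-bonded to O5 and single-bonded to N8. N8 carries the benzene ring and the silyl group, whose silicon is Si9. The right-hand side is again one molecule, an isomer of the left-hand one, with the silyl group on O5. Si9-O5 is the new bond there, and Si9-N8 is gone. C1-O5 drops to a single bond, and N8-C1 rises to a double bond. Where the changed group sits: on neither side does the nitro group stand on C1, O5, N8 or Si9, nor on an atom next to one of them. It sits further off, in the same place on both sides: N8 is bonded to one ring carbon, and the nitro group stands on the ring carbon para to that one.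

A difference of 1.0 kcal/mol or less is too close to call; above that, the lower reaction energy is the more negative or less positive one; the four numbers rest on the structures optimised at B3LYP-D3(BJ)/def2-SVP; one definition serves both members: right-hand side less left-hand side, taken between the reactant and the product, each at its lowest located minimum; what is compared throughout is the electronic reaction energy in the gas phase. For the reaction energy at B3LYP-D3(BJ)/def2-SVP the calculation returns 0.8 kcal/mol for the nitro member and 3.0 kcal/mol for the hydrogen member; the difference comes to 2.2 kcal/mol, and the lower value belongs to the nitro member. At ωB97M-V/def2-TZVP the nitro member shows a reaction energy of -0.4 kcal/mol, the hydrogen member one of 1.5 kcal/mol, so that the nitro member lies 1.9 kcal/mol lower. On paper, the hydrogen member's reaction forwards and the nitro member's backwards add up to an exchange, whose energy is the hydrogen member's reaction energy less the nitro member's. On going from B3LYP-D3(BJ)/def2-SVP to ωB97M-V/def2-TZVP the reaction energy of the nitro member shifts by -1.2 kcal/mol, the one of the hydrogen member by -1.5 kcal/mol; with its sign, the difference is +2.2 kcal/mol before and +1.9 kcal/mol after the change, 0.3 kcal/mol apart. The count for this class covers 244 pairs built from 171 reactions: one reaction energy shifts by 1.8 kcal/mol and a pair's difference by 0.4 kcal/mol (median sizes); in eight pairs out of ten the difference changes by 0.8 kcal/mol at most; for the 119 pairs that can be ranked at B3LYP-D3(BJ)/def2-SVP, the ranking at ωB97M-V/def2-TZVP is the same in 87, reversed in 1 and too close to call in 31; this pair was itself counted for the class. For one more pair from the class, the difference at ωB97M-V/def2-TZVP can be put equal to the one at B3LYP-D3(BJ)/def2-SVP, a rule that is off by 0.8 kcal/mol or less eight times out of ten; the lower member stays the lower in 87 of 119 pairs that can be ranked; a difference changes by 0.4 kcal/mol in the median, a reaction energy on its own shifts by 1.8 kcal/mol: at least twice as much; the counts compare one setting with the other and give no verdict on either level. This pair: a change of 0.3 kcal/mol in the difference, within the 0.8 kcal/mol that covers eight pairs in ten; and the nitro member keeps the lower reaction energy from B3LYP-D3(BJ)/def2-SVP to ωB97M-V/def2-TZVP.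

How often such an estimate holds was counted on some computed cases of the class; for further cases it may hold less often.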